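In `c1(C[N:7](CC(O)=O)C)c(CC)ccc2nc(c(nc12)O)O.C=C[CH2:1][Br:8]>>C=C[CH2:1][N@@+:7](C)(CC(=O)O)Cc1c(CC)ccc2nc(O)c(O)nc12.[Br-:8]`, N7 of the substrate carries a methyl group, a methylene bearing a carboxylic acid group, and a methylene joined to an aromatic ring system, while C1 of the allyl bromide bears Br8 and a vinyl group. That ring system consists of two fused six-membered rings, with two ring nitrogens, two hydroxyl groups and an ethyl group beside the carbon that holds the methylene. In the product, N7 bears four carbon substituents and a formal positive charge, and Br8 stands alone as bromide. N7-C1 forms and C1-Br8 breaks.

In kind, the step is a displacement of halide from an alkyl halide by a tertiary amine.

How high is the barrier of this step? How does the figure vary with the kind of energy quoted, and with the zero chosen for the count?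

Behind the structures and energies stands OrbMol v2 (a neural network potential). In what comes next, the zero is the separated molecules, with gas-phase electronic energy, where nothing else is named. The calculation shows a barrier of 24.6 kcal/mol in electronic energy above the separate molecules. The barrier comes from a single starting conformer.

Now the kind of energy. The free energies here treat low modes after Grimme: each vibration's entropy lies between that of a harmonic oscillator and that of a free rotor, the softer vibrations sitting nearer the rotor, while zero-point energy and enthalpy stay harmonic. The barrier from the isolated molecules goes up by 15.5 kcal/mol as free energy (low modes treated after Grimme, 298 K, 1 atm) is used instead of electronic energy. The same saddle point carries a barrier of 40.1 kcal/mol in free energy above the isolated molecules.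

What, then, of the zero itself? Two partners offer two zeros, and the distance between them can be stated for this case. The electronic barrier is 8.2 kcal/mol higher from the complex of both partners than from the separate molecules. The corresponding figure is a barrier of 32.8 kcal/mol in electronic energy above the two partners' complex. For the other kind of energy, the saddle point carries a barrier of 34.5 kcal/mol in free energy above the complex of the two partners. The potential imitates ωB97M-V with def2-TZVPD.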